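`Clc1ccccc1[C:4]#[N+:3][O-:5].FC(F)(F)[C:2]#[CH:6]>>FC(F)(F)[c:2]1[c:4](-c2ccccc2Cl)[n:3][o:5][cH:6]1`

`Fc1ccc([C:4]#[N+:3][O-:5])cc1.FC(F)(F)[C:2]#[CH:6]>>Fc1ccc(-[c:4]2[n:3][o:5][cH:6][c:2]2C(F)(F)F)cc1`

The pair shown is made of two reactions of a single class: each time, from left to right as drawn, a 1,3-dipolar cycloaddition of a nitrile oxide to an alkyne.

Both the 2-chlorophenyl member and the 4-fluorophenyl member take the same alkyne, with a trifluoromethyl group on C2 and a hydrogen on C6. In each member the left-hand side holds this alkyne and, as a separate molecule, a nitrile oxide: C4 is triply bonded to N3, N3 is singly bonded to O5, N3 carries a positive formal charge and O5 a negative one. The right-hand side is one neutral molecule with a five-membered ring of the atoms C2, C4, N3, O5 and C6. Two bonds form in each member: C4-C2 and O5-C6. No bond between two atoms is gone. C4-N3 and C2-C6, triple on the left-hand side, are double bonds in the ring as drawn, and the two formal charges are gone. The one group that is changed stands directly on C4 on both sides, an atom whose bonds change. In the 2-chlorophenyl member it is a benzene ring with chlorine on the carbon next to the one joined to C4. In the 4-fluorophenyl member it is a benzene ring with fluorine on the carbon opposite the one joined to C4.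

A reaction energy is, for both members, the difference between the separate, relaxed molecules of the two sides, left-hand side subtracted from right-hand side; lower means further towards the negative; at 1.0 kcal/mol or less apart, two reaction energies are too close to call; neither the kind of energy nor the level changes: each number is an electronic reaction energy at B3LYP-D3(BJ)/def2-SVP; structures are not part of the comparison: reactants and products are the gas-phase ones in both media.

In the gas phase the 2-chlorophenyl member shows a reaction energy of -83.2 kcal/mol, the 4-fluorophenyl member one of -86.0 kcal/mol; the two differ by 2.8 kcal/mol, with the 4-fluorophenyl member the lower.

The 2-chlorophenyl member has a reaction energy of -82.0 kcal/mol in a conductor-like polarizable continuum model of acetonitrile, the 4-fluorophenyl member one of -83.8 kcal/mol; the difference comes to 1.8 kcal/mol, and the lower value belongs to the 4-fluorophenyl member.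

On paper, the 4-fluorophenyl member's reaction forwards and the 2-chlorophenyl member's backwards add up to an exchange, whose energy is the 4-fluorophenyl member's reaction energy less the 2-chlorophenyl member's.

The step from the gas phase to the conductor-like model of acetonitrile changes the reaction energy of the 2-chlorophenyl member by +1.2 kcal/mol and that of the 4-fluorophenyl member by +2.2 kcal/mol; the difference was -2.8 kcal/mol and becomes -1.8 kcal/mol: a change of 1.0 kcal/mol.

From 172 reactions of this class 245 pairs were formed and counted: this change of medium shifts a reaction energy by 2.1 kcal/mol and the difference within a pair by 0.4 kcal/mol, median sizes; in eight pairs out of ten the difference changes by at most 0.9 kcal/mol; ranking is possible in the gas phase for 156 pairs: in the conductor-like model of acetonitrile the ranking comes out the same in 139, opposite in none, too close to call in 17; this pair is one of the pairs counted for the class.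

For one more pair from the class, take the difference in the conductor-like model of acetonitrile to be its value in the gas phase: within 0.9 kcal/mol of that value eight times out of ten; of the 156 ranked pairs the ranking survives in 139; for a single reaction energy the median shift is 2.1 kcal/mol: at least twice a difference's 0.4 kcal/mol; the counts compare one setting with the other and give no verdict on the continuum model.

The rule, applied to this pair, misses by 1.0 kcal/mol, outside the 0.9 kcal/mol allowed; the ranking is the same both times: the 4-fluorophenyl member lies lower in the gas phase and in the conductor-like model of acetonitrile.

How often such an estimate holds was counted on some computed cases of the class; for further cases it may hold less often.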